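The forecaster could see the drawn structures and which bonds change, and it could see none of the calculation's energies or lengths. The step is drawn as `C=C/[CH:6]=[CH:1]\[CH:3]=[CH:9]/[CH2:2]c1ccoc1>>C=C[CH2:6]/[CH:1]=[CH:3]\[CH:9]=[CH:2]\c1ccoc1`.

The step drawn here, read from left to right, is a [1,5]-sigmatropic hydrogen shift.

What do the structures show? H2 sits on C2, a methylene carbon that also carries the furan ring. From C2 the chain runs through C9, C3 and C1 to C6, and C6 bears a vinyl group. H2-C2 breaks and H2-C6 forms. C2-C9 and C3-C1 rise to double bonds, while C9-C3 and C1-C6 drop to single bonds.

How high should the barrier lie? The forecaster reasoned that the furan ring could delocalize the partial radical or anionic character developing on C2 as H2 leaves. It reasoned that the vinyl group would do the same job on C6. The forecaster concluded that both ends would be stabilized and that the barrier should lie below that of the unsubstituted parent system.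

What should the transition state look like? The forecaster judged the step to be close to balanced between reactant and product. Conjugation of the new diene with the furan ring should give the product a small edge, and the forecaster concluded that the transition state would be central.

What lengths should the two partial bonds have? The forecaster assumed that both would be long. It reasoned that the breaking H2-C2 bond would be the shorter of the two.

What kind of path does the calculation find? The path runs in one stage. Its saddle point has a single imaginary frequency of 1501i cm-1.

What does the step cost? Unless the sentence names something else, read every energy as electronic energy at ωB97M-V/def2-TZVP on geometries from B3LYP-D3(BJ)/def2-SVP in the gas phase and every barrier as measured from the reactant at its lowest located minimum. Between the two ends of the step, the calculation gives a reaction energy that comes to -0.3 kcal/mol between the reactant and the product, each at its lowest located minimum, in electronic energy at ωB97M-V/def2-TZVP//B3LYP-D3(BJ)/def2-SVP in the gas phase. The climb to the saddle point is then a barrier that comes to 39.6 kcal/mol above the reactant at its lowest located minimum, in electronic energy at ωB97M-V/def2-TZVP//B3LYP-D3(BJ)/def2-SVP in the gas phase. The blind forecast of 31.0 kcal/mol for the barrier in electronic energy above the reactant at its lowest located minimum at ωB97M-V/def2-TZVP//B3LYP-D3(BJ)/def2-SVP in the gas phase came out 8.6 kcal/mol too low.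

Where does the hydrogen stand at the saddle point? On the breaking side, the path begins with an H2-C2 distance of 1.10 Å at the reactant end of the path and then comes to an H2-C2 distance of 1.42 Å at the transition state. The forecast of 1.38 Å for H2-C2 came out 0.04 Å too short, which counts as a hit. On the forming side, the optimised structure has an H2-C6 distance of 1.48 Å. The forecast of 1.45 Å for H2-C6 came out 0.03 Å too short, which counts as a hit. The path ends with an H2-C6 distance of 1.11 Å at the product end of the path. Set side by side at the saddle point, H2-C2 at the transition state, 1.42 Å, is shorter than H2-C6, 1.48 Å.

The last question concerns the look of the transition state. The bond orders are of Wiberg's kind, in the IAO basis and the charges are IAO charges, at B3LYP-D3(BJ)/def2-SVP. The two bonds to the hydrogen stand at an H2-C2 bond order of 0.46 at the transition state and an H2-C6 bond order of 0.42. Along the chain come a C2-C9 bond order of 1.34 and a C3-C1 bond order of 1.50. The other two chain bonds come to a C9-C3 bond order of 1.42 and a C1-C6 bond order of 1.31.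

How far have the two bonds to the hydrogen come? H2-C2 has made 50% of its change in bond order, and H2-C6 has made 45% of its change in bond order. Along the path H2-C2 and H2-C6 change together, with a synchronicity of 0.94 at the transition state. The two forming and breaking bonds have made 47% of their change in bond order on average at the transition state. The blind forecast that the transition state would be central holds: this is a central transition state.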